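`CC(C)(C)/[CH:2]=[CH:9]/[CH2:3][N+:5](C)(C)[O-:7]`

Bonds to deal with: C2-O7 has to be made and C3-N5 has to be broken, in `CC(C)(C)/[CH:2]=[CH:9]/[CH2:3][N+:5](C)(C)[O-:7]>>CC(C)(C)[C@H:2]([CH:9]=[CH2:3])[O:7][N:5](C)C`. As drawn, from left to right, this step is a [2,3]-Meisenheimer rearrangement of an allylic amine oxide. The reactant is overall neutral and carries two formal charges. N5 is the positive centre, bonded to two methyl groups, to O7 and to the methylene carbon C3, and O7 is the negative end, bonded to N5 alone. C3 joins N5 to a trans double bond between C9 and C2, and C2 carries a tert-butyl group and one hydrogen. C2 stands at the other end of the three-carbon allyl unit from N5, and that carbon is where O7 has to arrive. C2-C9 drops to a single bond and C9-C3 rises to a double bond. In the product, with no formal charges left, C2 is a stereocentre bearing O7, and C3 is the methylene end of a new vinyl group on C2. O7 now links C2 to N5.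
Electronic energies in the gas phase, barriers from the reactant at its lowest located minimum; both levels on geometries from B3LYP-D3(BJ)/def2-SVP. Between M06-2X/def2-TZVP and ωB97M-V/def2-TZVP this step's barrier moves by -1.8 kcal/mol: from 22.4 kcal/mol to 20.6 kcal/mol. For that change the class's median is -1.5 kcal/mol over 33 steps computed alike; eight of ten lie between -1.9 kcal/mol and +0.2 kcal/mol; this step lies inside that span. Here the allowance outweighs the class's median move, -1.5 kcal/mol; for a next step computed alike expect the barrier at ωB97M-V/def2-TZVP within 1.7 kcal/mol of its barrier at M06-2X/def2-TZVP plus the class's median: of the steps counted, eight of ten or more bear that out. If nothing is added, this step's barrier at M06-2X/def2-TZVP is 1.8 kcal/mol off the one at ωB97M-V/def2-TZVP; once the median is added the distance is 0.3 kcal/mol (the sum: 20.9 kcal/mol): within the allowance. This step belongs to the 33 steps counted.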